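On the left of `CC(C)(C)/[N:7]=[CH:3]/[N:4](C)[C:9](C)=O>>CC(C)(C)[N:7]([C:9](C)=O)/[CH:3]=[N:4]/C`, a tert-butyl group sits on N7, a hydrogen on C3, and a methyl group and an acetyl group on N4.

As drawn, from left to right, this step is a 1,3-shift of an acyl group between the two nitrogens of an amidine.

How are the reacting atoms joined in the reactant? The atoms N7, C3 and N4 form a chain with C3 in the middle. N7 is joined to C3 by a double bond, and C3 is joined to N4 by a single bond. Neither nitrogen bears a hydrogen, and neither molecule carries a formal charge. Neither molecule contains a ring as drawn.

What surrounds each nitrogen? N7 has two neighbours, C3 and the central carbon of the tert-butyl group. N4 has three carbon neighbours: C3, C9 and the carbon of its methyl group.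

What is C9? It is the carbonyl carbon of the acetyl group. It bears a doubly bonded oxygen and a methyl group, and its third bond runs to N4. It stands at the N4 end of the chain.

Which bonds change? At C9, the bond C9-N7 forms and the bond C9-N4 breaks. Within the chain, N4-C3 rises to a double bond and C3-N7 drops to a single bond. That makes four bonds on four atoms: N7, C3, N4 and C9.

What is new in the product? In `C/[N:4]=[CH:3]/[N:7]([C:9](C)=O)C(C)(C)C`, the acetyl group stands at the N7 end of the chain. N7 now bears the tert-butyl group, the acetyl group and C3, and N4 bears its methyl group and a double bond to C3.

In this class one molecule passes through the saddle point; level, geometries and harmonic frequencies: B3LYP-D3(BJ)/def2-SVP; an ideal gas, 298.15 K, 1 atm; barriers count from the reactant at its lowest located minimum. The Gibbs free energy of activation is the electronic barrier plus the changes in zero-point energy and thermal enthalpy, plus the entropy term, which is minus the temperature times the change in entropy. The barrier goes from 38.7 kcal/mol in electronic energy to 37.2 kcal/mol in free energy: by -1.5 kcal/mol. 59 reactions of the class are counted: their median correction is -1.3 kcal/mol, and four of five run from -2.1 kcal/mol to -0.5 kcal/mol; here it lies inside that range. Among these reactions a correction of -1.3 kcal/mol brought the electronic barrier to the one in free energy, within a margin of 0.8 kcal/mol, in at least four cases in five. For this reaction the median correction gives 37.4 kcal/mol, the computed barrier 37.2 kcal/mol: a gap of 0.2 kcal/mol, inside the margin.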